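`C[C@H:4]1[CH:9]=[C:7](c2cc(F)cc(F)c2)[CH2:3][C:5](=O)[O:1]1>>C/[CH:4]=[CH:9]\[C:7](c1cc(F)cc(F)c1)=[CH2:3].O=[C:5]=[O:1]`

`C[C@@H:4]1[CH:9]=[C:7](F)[CH2:3][C:5](=O)[O:1]1>>C/[CH:4]=[CH:9]\[C:7](F)=[CH2:3].O=[C:5]=[O:1]`

The pair shown is made of two reactions of a single class: from left to right as drawn, a retro-hetero-Diels-Alder loss of carbon dioxide from a 3,6-dihydro-2-pyranone to a diene each time.

A single group separates the two reactions: the 3,5-difluorophenyl member bears a 3,5-difluorophenyl group on C7 where the fluoro member bears a fluorine atom. The left-hand side of each reaction is one molecule, a six-membered ring made up of O1, C5, C3, C7, C9 and C4. C5 is the carbonyl carbon of the ring's ester group, O1 is the ring oxygen, C4 is the ring carbon with the methyl group, and C7 and C9 are the two ends of the ring's carbon-carbon double bond. The right-hand side of each reaction is two molecules: carbon dioxide, which holds C5 and O1, and an open-chain diene, which holds the chain C3, C7, C9, C4. The same bonds change in both members. C3-C5 and C4-O1 break. C3-C7, C9-C4 and O1-C5 each rise to a double bond, and C7-C9 drops to a single bond. The changed group stands on C7 on both sides, and C7 is itself an atom whose bonds change: on the left-hand side it is a ring carbon double-bonded to C9, on the right-hand side an inner carbon of the diene double-bonded to C3. C7 is next to C3, an end of C3-C5; C4-O1 lies further off, with C9 between C7 and C4.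

The four numbers rest on the structures optimised at B3LYP-D3(BJ)/def2-SVP, on which the harmonic frequencies are computed at the same level; lower means more negative or less positive, and a lower member is named only where the two differ by more than 1.0 kcal/mol; for both members the reaction energy is taken between the separate, relaxed molecules of the two sides, right-hand side less left-hand side; the four reaction energies are computed at B3LYP-D3(BJ)/def2-SVP for the gas phase; the conditions behind a free energy are an ideal gas at 1 atm for each molecule, and 298.15 K; two product molecules have more free motion than the one reactant had, and only the free energy counts that gain of entropy. In electronic energy the 3,5-difluorophenyl member shows a reaction energy of 6.5 kcal/mol, the fluoro member one of 2.5 kcal/mol: a difference of 4.0 kcal/mol, and the fluoro member lies lower. Taken in free energy, the reaction energy is -8.0 kcal/mol in the 3,5-difluorophenyl member's case and -12.1 kcal/mol in the fluoro member's, so that the fluoro member lies 4.1 kcal/mol lower. On paper, the fluoro member's reaction forwards and the 3,5-difluorophenyl member's backwards add up to an exchange, whose energy is the fluoro member's reaction energy less the 3,5-difluorophenyl member's. Between electronic energy and free energy the shifts in reaction energy are -14.5 kcal/mol for the 3,5-difluorophenyl member, -14.6 kcal/mol for the fluoro member; the difference between the two changes by 0.1 kcal/mol, from -4.0 kcal/mol to -4.1 kcal/mol. For this class the count runs over 300 pairs, which draw on 247 reactions: 0.5 kcal/mol is the median size of a difference's change, 14.4 kcal/mol that of a reaction energy's shift; in eight pairs out of ten the change is 1.2 kcal/mol or less; a lower member can be named in electronic energy in 215 pairs: in free energy the same member is lower in 176, the other in 1, and the call is too close in 38; this pair was itself counted. If a further pair from the class is to be judged, no correction is applied: the difference in electronic energy is taken over in free energy, and eight times out of ten that misses by 1.2 kcal/mol or less; in 176 of the 215 ranked pairs the lower member stays the same; for a single reaction energy the median shift is 14.4 kcal/mol, two times the difference's 0.5 kcal/mol or more; the counts compare one setting with the other and give no verdict on the harmonic treatment. In this pair the difference changes by 0.1 kcal/mol, within the rule's 1.2 kcal/mol; the fluoro member stays the lower member, in electronic energy and in free energy.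

How often such an estimate holds was counted on some computed cases of the class; for further cases it may hold less often.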